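Two computed reactions stand side by side in this discussion: the first is `C[CH:8]=[CH2:11].N=[C:3]=[N:13][NH:4]N>>[H]/N=[C:3](/[N:13]=[N:4]/N)[CH:8](C)[CH3:11]`, the second `N/[N:9]=[CH:10]\N.C[C:14](=O)[OH:1]>>C[C:14](=O)[N:9](N)[CH:10](N)[OH:1]`. When propene joins a carbodiimide that carries a hydrazinyl group, and when acetic acid joins an amidine that carries an extra amino group, which of the two reactions has the higher barrier in electronic energy, which in free energy, and what becomes of the gap between them on the way from the one kind of energy to the other?

The first reaction begins from propene and a carbodiimide. Propene, `[CH2:11]=[CH:8]C`, has a double bond between C8, which bears the methyl group and a hydrogen, and C11, the terminal methylene carbon. The carbodiimide, `N=[C:3]=[N:13][NH:4]N`, has its central carbon C3 doubly bonded on one side to a nitrogen that bears a hydrogen and on the other side to N13. N13 carries the hydrazinyl group: N4 is bonded to N13 and holds H4 and an amino group.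

Reading across to the product, two bonds form. C8-C3 forms between the internal carbon of propene and the central carbon of the carbodiimide. C11-H4 forms at the terminal carbon, with H4 taken from N4. N4-H4 breaks. C8-C11 drops to a single bond, C3-N13 drops to a single bond, and N13-N4 rises to a double bond. The propene unit is now an isopropyl group on C3, its two methyl groups being C11 and the methyl group that propene brought with it. C3 keeps its double bond to the unlabelled nitrogen, and that nitrogen keeps its hydrogen. The amino group stays on N4, so the product holds a nitrogen-nitrogen double bond that neither starting molecule has. At the transition state the reacting atoms form a ring of six atoms: C8, C3, N13, N4, H4 and C11.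

The second reaction begins from acetic acid and an amidine. The amidine, `N/[CH:10]=[N:9]\N`, has a double bond between N9 and C10; N9 bears an amino group, and C10 bears a hydrogen and another amino group. Acetic acid, `C[C:14](=O)[OH:1]`, has its carboxyl carbon C14 bonded to a methyl group, to a carbonyl oxygen and to the hydroxy oxygen O1. Two bonds form here as well. N9-C14 forms and places the acetyl group on N9. C10-O1 forms and places the hydroxy group on C10. C14-O1 breaks, and that is the bond that held the hydroxy group in the acid. C10-N9 drops to a single bond. O1 keeps its hydrogen, and the carbonyl oxygen stays on C14. In the product, N9 holds the acetyl group, its amino group and C10, while C10 holds the hydroxy group, its amino group and its hydrogen. At the transition state the reacting atoms form a ring of four atoms: N9, C14, O1 and C10.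

The two drawings can now be laid next to each other. In each, two new bonds appear, one bond breaks, and a double bond of a starting molecule ends as a single bond. Both products are open chains. The first reaction makes a carbon-carbon bond and a carbon-hydrogen bond and breaks a nitrogen-hydrogen bond. The second reaction makes a carbon-nitrogen bond and a carbon-oxygen bond and breaks a carbon-oxygen bond. In the first reaction the hydrogens sit on the carbons of propene and on three nitrogens of the carbodiimide. In the second reaction they sit on the two amino groups and C10 of the amidine, and on the methyl group and O1 of the acid, and each stays on the atom that held it.

Across the two drawings, in the first reaction a hydrogen is among the atoms whose bonds form or break, in the second reaction none is; both start from two molecules and end as one; the two are paired because their electronic barriers lie within 5.0 kcal/mol, their heavy atoms within three, they share no molecule and are not of one class.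

Each barrier is counted from the separated molecules; all stand at ωB97M-V/def2-TZVP on geometries from B3LYP-D3(BJ)/def2-SVP in the gas phase. Zero-point and thermal terms come from a frequency calculation at B3LYP-D3(BJ)/def2-SVP, at 298.15 K.

The barrier of the first reaction, kind by kind, in kcal/mol: 31.4 (electronic energy), 30.6 (with zero-point energy), 29.5 (enthalpy), 43.2 (free energy, harmonic, 1 atm), 41.5 (free energy, low modes after Grimme, 1 M).

The second reaction's barrier in kcal/mol: electronic energy 34.6; with zero-point energy 35.7; enthalpy 34.7; free energy (harmonic, 1 atm) 49.1; free energy (low modes after Grimme, 1 M) 47.1.

From 1 atm to 1 M both free-energy barriers fall by 1.9 kcal/mol at 298.15 K (RT ln 24.46): in each reaction two molecules become one saddle point. Apart from the standard state, the last step moves the first reaction's barrier by +0.2 and the second's by -0.1 kcal/mol: the low modes' treatment after Grimme.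

In electronic energy the second reaction's barrier is the higher by 3.2 kcal/mol, in free energy (low modes after Grimme, 1 M) by 5.6 kcal/mol: the gap has grown by 2.4 kcal/mol. Step by step, the first reaction's barrier less the second's changes by -1.9 with zero-point energy, by -0.1 on the way to enthalpy, by -0.7 on the way to free energy and by +0.3 kcal/mol in the last step; a plus raises the first reaction's barrier against the second's. The largest of the four parts is that of zero-point energy; that step leads in 57 of every 100 pairs of this kind (a hydrogen at the changing bonds in one reaction alone; both from two molecules to one) chosen as this one is, computed alike, in which one step leads at all. Zero-point energy shifts the first reaction's barrier by -0.8 and the second reaction's by +1.1 kcal/mol; the lower of the two steps is the first reaction's.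

The bond that breaks at the carbodiimide, N4-H4, sits on its hydrazinyl group, at the nitrogen bonded to N13. As drawn, the first reaction starts with ten bonds to hydrogen, the second with nine. The first reaction has ten modes above 2,500 cm-1 in the two separate molecules and nine at the saddle point; the second has nine and nine; in both the first count equals the number of bonds to hydrogen atoms; in the first reaction one bond to hydrogen breaks, N4-H4, and one such mode is missing at the saddle point; in the second reaction none breaks and none is missing. The first reaction's zero-point step has -4.9 from the modes above 2,500 cm-1 and +4.1 kcal/mol from all other modes together, the second's 0.0 and +1.1 kcal/mol: the part of the modes above 2,500 cm-1 is the lower in the first reaction. The zero-point step is the lower where a hydrogen is among the atoms whose bonds form or break, as in 67 of 100 pairs of this kind; here every pair of the kind is counted, whichever step leads, and only the two zero-point steps are compared. The modes above 2,500 cm-1 are the stretches of the bonds to hydrogen; in the first reaction the hydrogen whose bond breaks has no such stretch at the saddle point, and that stretch's zero-point energy comes off the barrier; of the gap of 4.9 kcal/mol that the modes above 2,500 cm-1 put between the two zero-point steps, all other modes together close 3.0 kcal/mol again.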